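`CCC[n:9]1[n:8][n:3][c:5](C)[n:6]1`

A propyl group sits on N9 and a methyl group sits on C5, and these are the two groups that the ring of `CCC[n:9]1[n:8][n:3][c:5](C)[n:6]1` carries. The propyl group is attached to N9 through its methylene end, and the methyl group is bonded directly to C5. With the labels in place, the starting material is `CCC[n:9]1[n:8][n:3][c:5](C)[n:6]1`. The ring has five atoms, four nitrogens and one carbon. Walking round it from N9, you pass N8, N3, C5 and N6, and then you are back at N9. N8, N3 and N6 carry no group. N6 stands between the two substituted atoms, N8 is the other ring neighbour of N9, and N3 is the other ring neighbour of C5.

The whole step is written `CCC[n:9]1[n:8][n:3][c:5](C)[n:6]1>>CCC[N-:9][N+:6]#[C:5]C.[N:8]#[N:3]`. Two ring bonds break, C5-N3 and N9-N8, and that opens the ring at two places and releases the neighbouring pair N8 and N3 as dinitrogen, `[N:8]#[N:3]`, with N8-N3 drawn as a triple bond. The three remaining ring atoms stay joined as an open chain, `CCC[N-:9][N+:6]#[C:5]C`, or in plain form `CC#[N+][N-]CCC`, with C5-N6 drawn as a triple bond. In that chain, N6 is the middle atom and carries a positive formal charge, while N9 carries a negative formal charge. The methyl group stays on C5, at one end of the chain. The propyl group stays on N9, at the other end. Both groups keep the atoms they started on, and the whole change takes place in the ring.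

39 reactions that we have computed ourselves make up a card of this reaction's class: each, as drawn, a loss of dinitrogen from a 2,5-disubstituted tetrazole to a nitrile imine, each with a path that joins its two ends; all of them have an acceptor group, an alkyl group or a substituted alkyl group as their varied group. The level is ωB97M-V/def2-TZVP//B3LYP-D3(BJ)/def2-SVP in the gas phase, the energies are electronic, and a barrier counts from the minimum at the reactant end of the path. The card's barriers have a median of 51.5 kcal/mol; eight of ten lie between 45.7 kcal/mol and 52.9 kcal/mol. The card's test on itself: each member is left out in turn and given the median of the others; the mean absolute error is 2.3 kcal/mol, and 79% of the estimates lie within two kcal/mol. Made without this reaction, the estimate is 51.4 kcal/mol. Computed for this reaction itself, the barrier is 51.8 kcal/mol. That lies inside the span of the card's middle eight tenths. The estimate came out 0.4 kcal/mol too low, a miss smaller than the card's mean error of 2.3 kcal/mol. At the saddle point, C5-N3 measures 1.78 Å to 1.83 Å in eight of ten of the card's reactions, 1.81 Å by the card's estimate and 1.83 Å in the calculation; N9-N8 measures 2.13 Å to 2.26 Å in eight of ten of the card's reactions, 2.16 Å by the card's estimate and 2.14 Å in the calculation. As judged by how far its bonds have changed, the saddle point is late.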